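Which bonds change when this diazo compound meets this nitrile, and what does the step tell me about a further one of the same class?

Let us take it from the drawing, and begin with the groups at the reacting atoms: `C[CH:7]=[N+:2]=[N-:9].CN(C)C(=O)[C:4]#[N:8]>>CN(C)C(=O)[C:4]1=[N:8][N:9]=[N:2][C@@H:7]1C`.

As drawn, from left to right, this step is a 1,3-dipolar cycloaddition of a diazo compound to a nitrile.

On the left stand two molecules. The diazo compound has a methyl group and one hydrogen on C7, and C7 is joined to N2, which is joined in turn to the end nitrogen N9. N2 carries a positive formal charge and N9 a negative one. The nitrile has its cyano carbon C4 triple-bonded to N8, and C4 also carries the carbonyl carbon of a dimethylamide group.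

On the right stands one molecule, built on a ring of five atoms: C4, N8, N9, N2 and C7, three of them nitrogen. Two bonds are new, C7-C4 and N9-N8. No link between two atoms is gone. C7-N2 drops to a single bond. C4-N8, a triple bond on the left, is a double bond on the right. The formal charges on N2 and N9 are gone. With C4 as its new neighbour, C7 has four different substituents and is a stereocentre, drawn as a single enantiomer.

One set of geometries, optimised at B3LYP-D3(BJ)/def2-SVP, serves both levels; a reaction energy is the difference between the separate, relaxed molecules of the two sides; electronic energies in the gas phase are used throughout.

The reaction energy of this step is -11.8 kcal/mol at B3LYP/def2-SVP, -17.9 kcal/mol at B3LYP-D3(BJ)/def2-SVP; that is a shift of -6.1 kcal/mol.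

In this class, with 63 steps counted, the shift has a median of -6.5 kcal/mol, eight of ten from -8.5 kcal/mol to -5.0 kcal/mol; this step is among those counted and lies inside that span.

As to a further step of the class, take 6.5 kcal/mol off the value at B3LYP/def2-SVP, and the result estimates that step's reaction energy at B3LYP-D3(BJ)/def2-SVP, give or take 2.0 kcal/mol, that span's farthest reach from its median; the margin is on the shift between the two levels alone, not on how accurate either level is.

Worked on this step, -11.8 kcal/mol less 6.5 kcal/mol makes -18.3 kcal/mol, where B3LYP-D3(BJ)/def2-SVP gives -17.9 kcal/mol; the difference, 0.4 kcal/mol, is inside the margin.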